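Which bonds change in the step `C[C:8]#[N+:7][CH2-:2].C=[C:1]=[CH2:5]>>C=[C:1]1[C:8](C)=[N:7][CH2:2][CH2:5]1`, and what barrier does it carry?

The step drawn here, read from left to right, is a 1,3-dipolar cycloaddition of a nitrile ylide to an alkene.

C8-C1 and C2-C5 have to be made, two new carbon-carbon bonds, and C1-C5 drops to a single bond. The nitrile ylide `[CH2-:2][N+:7]#[C:8]C` supplies three reacting atoms: C8 carries a methyl group and a triple bond to N7, N7 bears the formal positive charge, and C2 is a methylene end with the formal negative charge. The partner is allene, `C=[C:1]=[CH2:5]`, with C1 as its central carbon and C5 as a terminal methylene. The product `C=[C:1]1[CH2:5][CH2:2][N:7]=[C:8]1C` has a new five-membered ring of C1, C8, N7, C2 and C5. In it C8 has a double bond to N7, C1 has an exocyclic double bond to a methylene, and the formal charges are gone.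

Gas phase, electronic energies, barriers from the separated molecules; the geometries come from B3LYP-D3(BJ)/def2-SVP.

Between B3LYP-D3(BJ)/def2-SVP and B3LYP-D3(BJ)/def2-TZVP this step's barrier moves by +1.6 kcal/mol: from 5.3 kcal/mol to 6.9 kcal/mol.

Computed alike, 250 steps of its class show a median move of +1.9 kcal/mol; eight of ten of those steps lie between +1.4 kcal/mol and +2.6 kcal/mol: this step lies inside that span.

A next step of this class computed alike: its barrier at B3LYP-D3(BJ)/def2-SVP plus the class's median, give or take 0.7 kcal/mol, is what to expect at B3LYP-D3(BJ)/def2-TZVP: it held in eight of ten or more of these steps.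

The bare distance between this step's two barriers is 1.6 kcal/mol; the median puts the sum at 7.2 kcal/mol, a distance of 0.3 kcal/mol: within the allowance.

This step is one of the 250 steps counted.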